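The moving part in both molecules is a single bond between a benzene ring bearing one bromine and a carbon of a five-membered ring holding two nitrogen atoms. Case A, `[n:1]1([CH2:8]c2c(on[n+]2-c2ccc(cc2)OC)[O-])c2c(cccc2)[n:9][c:2]1-[c:4]1[c:3]([Br:7])ccc[cH:6]1`, carries this axis as C2-C4, with C2 in a benzimidazole, where the five-membered ring shares an edge with a benzene ring. A methylene group on N1 links that unit to a ring carbon of a sydnone, and the neighbouring sydnone nitrogen carries a benzene ring with a methoxy group opposite the attachment. Case B, `c1cc[cH:18][c:16]([c:11]1[Br:17])-[c:10]1[c:13]([NH:12]C2CCCCC2)n2c([n:15]1)cccc2`, carries the axis as C16-C10, with C10 in an imidazopyridine, where the five-membered ring shares an edge with a six-membered ring and a nitrogen stands at the fusion. Its C13 is bonded to N12, an amino nitrogen with one hydrogen and a cyclohexyl ring. Each shows a rotation about the bond between two aromatic rings, by way of the flat form. Alike in the two drawings are the bromophenyl side of the axis and a bare ring nitrogen on the other side; they part at the fourth neighbouring atom, a ring nitrogen in case A and a ring carbon in case B. Energies and coordinates are those of OrbMol v2, which is a neural network potential. Which atoms flank each axis? Of the four atoms beside the axis of case A, N9 is bare, N1 bears a methylene carbon, C6 bears a hydrogen and C3 bears a bromine. Of the four atoms beside the axis of case B, C18 bears a hydrogen, C11 bears a bromine, N15 is bare and C13 bears a nitrogen substituent. Which atoms come face to face as the rings pass? In the flat form of case A N1 lines up with C6, and N9 with C3. At the saddle point the twist about C2-C4 of case A comes to 9°; it is about 65° in the first minimum and about 70° in the second minimum. At the transition state the torsion angle N1-C2-C4-C3 of case A comes to 171°. On the edge where N1 of case A faces C6, the closest contact at the transition state is H8···H6 at 1.95 Å. H8 belongs to the methylene group, and H6 to the bromophenyl ring. Where N9 of case A passes C3, N9···Br7 closes to 2.95 Å at the saddle point. C2-C4 of case A stays at 1.48 Å throughout. The angle C2-C4-C6 of case A is 119° in the first minimum, 121° at the saddle and 118° in the second minimum. The potential imitates ωB97M-V/def2-TZVPD. The energies come next, with case A first. Gas-phase electronic energy is meant, measured from the first minimum. The rotation crosses a barrier of 11.4 kcal/mol for case A. One starting conformer of each molecule was followed. End minus start of case A is 0.6 kcal/mol, too little to call one the lower. Case B runs through its own sequence of contacts. At the saddle point C11 of case B faces N15 and C18 faces C13. The twist about C16-C10 of case B reads 7° at the saddle point, against about 55° in the first minimum and about 60° in the second minimum. At the transition state the torsion angle C11-C16-C10-C13 of case B comes to -173°. At the transition state, where C11 of case B meets N15, Br17···N15 is down to 2.99 Å. Br17 hangs on the benzene ring, and N15 is the bare ring nitrogen. At the saddle point, where C18 of case B meets C13, H18···N12 is down to 2.22 Å. H18 sits on C18, and N12 is the amino nitrogen on C13. C16-C10 of case B reads 1.48 Å at the saddle, against 1.47 Å in the first minimum and 1.48 Å in the second minimum. The angle C16-C10-C13 of case B goes from 126° in the first minimum to 128° at the transition state and to 125° in the second minimum. That turn reaches a saddle point 6.3 kcal/mol above the start for case B. The end of case B lies at 0.9 kcal/mol against the start, which counts as level. A single way over the top was computed in each molecule, and others may exist. Away from the axis, case A holds the sydnone and methoxy groups, while case B holds the cyclohexyl ring and the fused six-membered ring. These molecules differ in more than the groups next to the axis. How do the two saddle points compare? Case B passes over a barrier 5.1 kcal/mol lower than that of case A.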